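The question is which atoms of the two reactants become joined in this step and what each of them carries. The drawn reaction, `CC(C)[C:1]([C:3](C)=[O:6])=[C:9]=[O:7].C[C:2]#[CH:4]>>CC(C)[c:1]1[c:3](C)[o:6][c:2](C)[cH:4][c:9]1=[O:7]`, puts an isopropyl group on C1, a methyl group on C3, a methyl group on C2 and a hydrogen on C4. As drawn, from left to right, this step is a [4+2] cycloaddition of an alpha-oxoketene with an alkyne to a 4H-pyran-4-one. The left side holds two molecules. In the alpha-oxoketene, C1 is double-bonded to C9, which is double-bonded to O7, and C1 is single-bonded to C3, the carbonyl carbon of an acetyl group with O6 as its oxygen. The alkyne is propyne, with its triple bond between C2 and C4: C2 is the end with the methyl group, C4 the end with the hydrogen. The right side holds one molecule, with a ring of six atoms, five of carbon and one of oxygen. Two bonds form: O6-C2 and C9-C4. No bond breaks outright. O6-C3 drops to a single bond, and so does C1-C9, while C3-C1 rises to a double bond. C2-C4 is triple on the left and double on the right. In the product, O6 stands between C3 and C2, and C9 is the carbonyl carbon, with O7 on it. Both levels are run on one set of geometries, from B3LYP-D3(BJ)/def2-SVP; by reaction energy is meant the difference between the separate, relaxed molecules of the two sides; the energies are electronic, in the gas phase. This step's reaction energy is -63.4 kcal/mol at B3LYP-D3(BJ)/def2-SVP and -57.6 kcal/mol at ωB97M-V/def2-TZVP: a shift of +5.8 kcal/mol. Among the 277 steps counted for this class, shifts run from +4.5 kcal/mol to +7.2 kcal/mol in eight cases of ten, with a median of +6.0 kcal/mol; this step is among those counted and lies inside that span. For a further step of this class, the reaction energy at ωB97M-V/def2-TZVP is estimated as the one at B3LYP-D3(BJ)/def2-SVP plus 6.0 kcal/mol; 1.5 kcal/mol is the margin, as far as that span reaches from the median; such a margin covers the move from one level to the other and says nothing of the error left at the second. Worked on this step, -63.4 kcal/mol plus 6.0 kcal/mol makes -57.4 kcal/mol; at ωB97M-V/def2-TZVP the calculation gives -57.6 kcal/mol; the difference, 0.2 kcal/mol, is inside the margin.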